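Which groups sit at the reacting atoms of `O=[C:6]1[O:1][CH2:4][C@@H:5]1c1ccoc1>>O=[C:6]=[CH:5]c1ccoc1.[O:1]=[CH2:4]`? C5 bears one hydrogen and a furan ring, joined through a carbon that has no bond to the furan oxygen. C6, bonded to C5, is a carbonyl carbon, and C4, also bonded to C5, is a methylene carbon with O1 as its other heavy neighbour.

The step drawn here, read from left to right, is a [2+2] cycloreversion of a beta-lactone to a ketene and a carbonyl compound.

What holds these atoms on the reactant side? The reactant `O=[C:6]1[O:1][CH2:4][C@@H:5]1c1ccoc1` is a cyclic ester with a four-membered ring. Its members, in order, are C6, O1, C4 and C5, and C5 is drawn with a defined configuration.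

What stands on the product side? Two separate molecules. The ketene `O=[C:6]=[CH:5]c1ccoc1` holds C5 and C6, with the furan ring on C5 and the oxygen of the carbonyl group on C6. Formaldehyde, `[CH2:4]=[O:1]`, holds C4 and O1.

Which bonds are gone and which are new? C5-C4 breaks, and O1-C6 breaks; these are opposite edges of the ring. C5-C6 rises to a double bond, and C4-O1 rises to a double bond. C6 then carries two double bonds, one to C5 and one to its oxygen.

Electronic energies in the gas phase are used throughout; each reaction energy is taken between the separate, relaxed molecules of the two sides; both levels are run on one set of geometries, from B3LYP-D3(BJ)/def2-SVP.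

From B3LYP-D3(BJ)/def2-SVP to B3LYP-D3(BJ)/def2-TZVP this step's reaction energy goes from 34.5 kcal/mol to 29.2 kcal/mol, a shift of -5.3 kcal/mol.

Among the 167 steps counted for this class, the shift has a median of -5.9 kcal/mol, eight of ten from -7.3 kcal/mol to -5.4 kcal/mol; this step is among those counted and lies over that span.

On a further step of the class, take 5.9 kcal/mol off the value at B3LYP-D3(BJ)/def2-SVP, and the result estimates that step's reaction energy at B3LYP-D3(BJ)/def2-TZVP, usually to within 1.4 kcal/mol, that span's farthest reach from its median; what the margin covers is the shift's spread among the counted steps, not the error of either level.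

This step by the rule: 34.5 kcal/mol less 5.9 kcal/mol comes to 28.6 kcal/mol, where B3LYP-D3(BJ)/def2-TZVP gives 29.2 kcal/mol; the difference, 0.6 kcal/mol, is inside the margin; a step beyond the span's end nearer the median can still lie inside the margin, which is the span's longer side.

How often such an estimate holds was counted on some computed cases of the class; for further cases it may hold less often.

This step's reaction energy is better taken from ωB97M-V/def2-TZVP, which on the same geometries gives +36.4 kcal/mol.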